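`O=[C:7]=[CH:8]C(F)(F)F.CC(C)[CH:1]=[O:5]`

Bonds to make: C8-C1 forms, and C7-O5 forms. In the same step, C8-C7 drops to a single bond and C1-O5 drops to a single bond. As drawn, nothing breaks outright: each of the two old double bonds survives as a single bond in the product.

Now the partners. The ketene is `O=[C:7]=[CH:8]C(F)(F)F`. C7 stands between the ketene oxygen and C8, with a double bond to each, and carries nothing else. C8 carries one hydrogen and the trifluoromethyl group, so that group sits directly on a reacting atom. The ketene oxygen stays out of the list of changing bonds.

The aldehyde is `CC(C)[CH:1]=[O:5]`, isobutyraldehyde. C1 carries one hydrogen and the isopropyl group, so this group also sits directly on a reacting atom. Its central carbon holds two methyl groups and a hydrogen. O5 is the carbonyl oxygen and has no other neighbour than C1.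

The product is `CC(C)[C@H:1]1[C@H:8](C(F)(F)F)[C:7](=O)[O:5]1`. It has a four-membered ring. Going round it, the ring atoms are C1, C8, C7 and O5. The ketene brings C7 and C8 to the ring, the aldehyde C1 and O5.

Where everything ends up: C7 is now a carbonyl carbon in the ring, still double-bonded to the ketene oxygen and singly bonded to C8 and O5. O5 is the ring oxygen between C7 and C1. C8 keeps its hydrogen and the trifluoromethyl group, and C1 keeps its hydrogen and the isopropyl group. These two groups therefore stand on neighbouring ring carbons. C1 and C8 are both drawn with a defined configuration.

As drawn, this reaction is a [2+2] cycloaddition of a ketene with a carbonyl compound to a beta-lactone; a card of that class is counted over 31 such reactions that we have computed ourselves, each with a path that joins its two ends; all of them pair a monosubstituted ketene with an aliphatic aldehyde, and have 9 to 12 non-hydrogen atoms in all. A barrier counts from the separated molecules; all energies are electronic, at ωB97M-V/def2-TZVP//B3LYP-D3(BJ)/def2-SVP in the gas phase. From 11.7 kcal/mol to 23.1 kcal/mol run the middle eight tenths of the card's barriers; the median of all is 17.9 kcal/mol. How far such an estimate carries, the members show: left out in turn and given the median of the others, they are missed by 3.3 kcal/mol on the mean; for 48% of them the estimate lies within two kcal/mol. The card's estimate for this reaction, made without it, comes to 17.8 kcal/mol. Calculated, the barrier is 21.3 kcal/mol. Among the card's barriers this one lies inside the span that holds eight of ten. At 3.5 kcal/mol too low, the estimate's miss is about as large as the card's mean error of 3.3 kcal/mol. At the saddle point, for C8-C1 eight of ten of the card's reactions have 2.10 Å to 2.45 Å, the card estimates 2.33 Å, and the calculation gives 2.33 Å; for C7-O5 eight of ten of the card's reactions have 1.68 Å to 2.10 Å, the card estimates 1.83 Å, and the calculation gives 1.68 Å. By how far its bonds have changed, this is a central transition state.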